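`COC(=O)[C:8]1=[C:6](C(=O)C(F)(F)F)[N:7](C)[C:5](=[O:1])[C:9]1=[O:10]`

A methyl group sits on N7, a trifluoroacetyl group on C6 and a methyl ester group on C8 in the reaction `COC(=O)[C:8]1=[C:6](C(=O)C(F)(F)F)[N:7](C)[C:5](=[O:1])[C:9]1=[O:10]>>COC(=O)[C:8](/[C:6](C(=O)C(F)(F)F)=[N:7]/C)=[C:9]=[O:10].[C-:5]#[O+:1]`. The ring of the reactant has five atoms, running N7, C5, C9, C8, C6 and back to N7. C5 and C9 are neighbouring carbonyl carbons, C5 bearing O1 and C9 bearing O10, and C5 is also bonded to the ring nitrogen, which makes N7, C5 and O1 an amide unit. The double bond of the ring, C8-C6, joins the carbon that carries the ester group to the carbon that carries the trifluoroacetyl group.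

Which fragment can leave this ring? C5 holds two ring bonds and its oxygen. With both ring bonds gone, C5 and O1 stand alone as carbon monoxide, `[C-:5]#[O+:1]`, drawn with a formal negative charge on C5 and a formal positive charge on O1. So two bonds break, N7-C5 and C5-C9, and C5-O1 rises to a triple bond. The rest follows by counting bonds atom by atom along what remains. N7 has lost its bond to C5 and keeps the methyl group and C6, so N7-C6 rises to a double bond. C6 now needs one bond fewer to C8, so C8-C6 drops to a single bond. C9 has lost C5 and C8 has a bond to spare, so C9-C8 rises to a double bond. C9-O10 is drawn as a double bond on both sides. The ring has opened to a chain: `C/[N:7]=[C:6](\C(=O)C(F)(F)F)[C:8](=[C:9]=[O:10])C(=O)OC` holds an imine at N7 and C6 and a ketene at C8, C9 and O10, with the methyl, trifluoroacetyl and ester groups still on their original atoms. What does it cost to reach the saddle point of this step?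

Energies are electronic, at B3LYP-D3(BJ)/def2-SVP; the barrier is counted from the minimum at the reactant end of the path; each number in a solvent rests on single points at the gas-phase geometries and is set against the gas phase; 0.5 kcal/mol or less counts as about the same. For the loss of carbon monoxide from `COC(=O)[C:8]1=[C:6](C(=O)C(F)(F)F)[N:7](C)[C:5](=[O:1])[C:9]1=[O:10]` the calculation gives a barrier of 39.9 kcal/mol in the gas phase. In acetonitrile the conductor-like model raises the barrier by 4.5 kcal/mol and SMD raises it by 6.7 kcal/mol. In toluene the conductor-like model raises the barrier by 2.5 kcal/mol and SMD raises it by 4.1 kcal/mol. In the conductor-like model the barrier comes out 2.0 kcal/mol higher in acetonitrile than in toluene. The charges are IAO charges. The labelled atoms are, as drawn, the ring atoms N7, C5, C6, C8 and C9 and the carbonyl oxygens O1 and O10; at them N7-C5 and C5-C9 break, N7-C6 rises to a double bond, C9-C8 rises to a double bond, C8-C6 drops to a single bond and C5-O1 rises to a triple bond. Signs aside, the labelled atoms bear 0.15 e less charge at the transition state than at the reactant end of the path. Take 100 steps computed alike whose labelled atoms bear over 0.10 e less charge, signs aside, at the transition state: acetonitrile in the conductor-like model lowers the barrier in 31 of them, leaves it about the same in 35 and raises it in 34; this step is among the 34 with the higher barrier; in SMD acetonitrile raises this step's barrier.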